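`c1ccc(O[CH2:2][C:9][Cl:8])cc1`

Bonds to track: H2-C9 has to form and H2-C2 has to break, and the whole step is drawn as `c1ccc(O[CH2:2][C:9][Cl:8])cc1>>c1ccc(O/[CH:2]=[CH:9]\[Cl:8])cc1`. As drawn, from left to right, this step is a 1,2-shift of hydrogen in a singlet carbene.

Reading the left side, `[Cl:8][C:9][CH2:2]Oc1ccccc1`: a phenyl ring carries an oxygen, that oxygen is joined to C2, and C2 is joined to C9. C9 is the carbene carbon of the drawing. It has two neighbours, C2 and Cl8, and no hydrogen at all. C2 has the oxygen, C9 and two hydrogens, and H2 is one of those two. Reading the right side, `[Cl:8]/[CH:9]=[CH:2]\Oc1ccccc1`: the former H2 is now on C9, C2 keeps its oxygen and its other hydrogen, and Cl8 stays on C9. So C2 goes from two hydrogens to one, and C9 goes from none to one. C2-C9 rises to a double bond. The phenyl ring and its oxygen are drawn alike on both sides, so the atoms to watch are H2, C2 and C9. Only one atom changes its place in the drawing: H2, from C2 to the neighbouring C9.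

What the drawing leaves open is the energy and the geometry along the way, so I go through the path from the reactant end. Conventions for these notes: energies are given in electronic energy at B3LYP-D3(BJ)/def2-SVP in the gas phase, unless something else is named, and a barrier is counted from the minimum at the reactant end of the path, and bond orders are Wiberg bond orders in the IAO basis.

Take H2 between C2 and C9: 24% into the stretch of the path in which the bonds change, the electronic energy at B3LYP-D3(BJ)/def2-SVP in the gas phase stands at 4.6 kcal/mol above the minimum at the reactant end of the path; H2-C9 is 1.65 Å long (bond order 0.18), H2-C2 is 1.17 Å long (0.72).

Where does the transition state lie? The transition state comes at 43% of the stretch of the path in which the bonds change.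

How high is that saddle point? In the calculation the climb comes out as a barrier of 6.5 kcal/mol in electronic energy above the minimum at the reactant end of the path at B3LYP-D3(BJ)/def2-SVP in the gas phase. Beside it stands a barrier of 6.2 kcal/mol in electronic energy above the minimum at the reactant end of the path at ωB97M-V/def2-TZVP//B3LYP-D3(BJ)/def2-SVP in the gas phase.

How long are H2-C9 and H2-C2 at the saddle point? There, 43% into the stretch of the path in which the bonds change, the electronic energy at B3LYP-D3(BJ)/def2-SVP in the gas phase stands at 6.5 kcal/mol above the minimum at the reactant end of the path; H2-C9 is 1.44 Å long (bond order 0.35), H2-C2 is 1.25 Å long (0.55).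

And how far have these two bonds changed at that point? The two forming and breaking bonds have made 36% of their change in bond order at the transition state, on average: by that measure (under 40% early, over 60% late) it is early; where it lies on the way, in per cent of the stretch, is another measure.

The path runs in one stage.

Once more the atom to look at is H2, between C2 and C9: 91% into the stretch of the path in which the bonds change, the electronic energy at B3LYP-D3(BJ)/def2-SVP in the gas phase stands at 19.9 kcal/mol below the minimum at the reactant end of the path; H2-C9 is 1.14 Å long (bond order 0.86), H2-C2 is 1.70 Å long (0.07).

At 91% of that stretch the path is not yet at its end: the energy there lies 42.1 kcal/mol above the minimum at the product end of the path. For the whole step the calculation finds a -62.0 kcal/mol reaction energy in electronic energy between the minima at the two ends of the path at B3LYP-D3(BJ)/def2-SVP in the gas phase.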